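`CC(=O)[C:8](C)=[N+:1]=[N-:9].COC[N:4]=[CH2:5]`

Let us start with the ring of five atoms in which the bonds change: C8, N1, N9, N4, C5, and back to C8. We write the step out in full: `CC(=O)[C:8](C)=[N+:1]=[N-:9].COC[N:4]=[CH2:5]>>COC[N:4]1[N:9]=[N:1][C@:8](C)(C(C)=O)[CH2:5]1`. The step drawn here, read from left to right, is a 1,3-dipolar cycloaddition of a diazo compound to an imine.

Now we read the partners. In the diazo compound, C8 carries a methyl group and an acetyl group and is bonded to N1, the middle nitrogen, which bears the formal plus charge. N9, at the end of the chain, bears the formal minus charge. In the imine, N4 carries the methoxymethyl group and C5 is a methylene end. Two bonds form: C8-C5 and N9-N4. C8-N1 drops to a single bond, and C5-N4 drops to a single bond. In the drawn product, N4, N9 and N1 stand in a row, N9 and N1 share a double bond, and the formal charges are gone.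

What do we want from the calculation? How high is the saddle point between these two ends? From which starting point do we count it? How far does the number move when the same structures meet another level of theory, and how far when a continuum solvent surrounds them?

We fix the terms before any energy. The level is ωB97M-V/def2-TZVP//B3LYP-D3(BJ)/def2-SVP in the gas phase and the energies are given in electronic energy, unless something else is named; a barrier is counted from the separated molecules. For the saddle point of this step, the calculation gives a 16.3 kcal/mol barrier in electronic energy above the separated molecules at ωB97M-V/def2-TZVP//B3LYP-D3(BJ)/def2-SVP in the gas phase.

That count starts from the two molecules apart. The path itself, though, has a minimum at its reactant end, where the two partners sit as a complex. The second starting point gives a 22.9 kcal/mol barrier in electronic energy above the complex of the two partners at ωB97M-V/def2-TZVP//B3LYP-D3(BJ)/def2-SVP in the gas phase. How far apart do the two zeros lie at the level that made the geometries? Counted from the complex of the two partners the barrier in electronic energy at B3LYP-D3(BJ)/def2-SVP in the gas phase is 9.3 kcal/mol higher than counted from the separated molecules. Keep basis-set superposition in mind: with a double-zeta basis, partners that sit close use each other's basis functions, so the complex and the saddle point both come out a few kcal/mol too low relative to the separated molecules.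

Now we hold the structures still and change the level. What does each level make of this one saddle point? With the saddle point and the minima on both sides kept as optimised at B3LYP-D3(BJ)/def2-SVP, the barrier in electronic energy above the separated molecules in the gas phase comes to 13.9 kcal/mol at B3LYP-D3(BJ)/def2-SVP, 15.9 kcal/mol at M06-2X/6-311+G(d,p), 12.9 kcal/mol at PBE0-D3(BJ)/def2-SVP and 16.3 kcal/mol at ωB97M-V/def2-TZVP. We take one of these and set it against the level of the geometries. Set against B3LYP-D3(BJ)/def2-SVP, M06-2X/6-311+G(d,p)//B3LYP-D3(BJ)/def2-SVP raises the barrier, counted from the separated molecules, by 2.0 kcal/mol, both in electronic energy in the gas phase.

The medium comes last. Two solvents, each in two continuum models, give four further shifts. Going from the gas phase to a conductor-like polarizable continuum model of acetonitrile at B3LYP-D3(BJ)/def2-SVP, in electronic energy, raises the barrier, counted from the separated molecules, by 2.1 kcal/mol. Beside it, going from the gas phase to the SMD (solvation model based on density) continuum model of acetonitrile at B3LYP-D3(BJ)/def2-SVP, in electronic energy, moves the barrier, counted from the separated molecules, by 0.7 kcal/mol, which counts as about the same. For the second solvent, going from the gas phase to a conductor-like polarizable continuum model of toluene at B3LYP-D3(BJ)/def2-SVP, in electronic energy, raises the barrier, counted from the separated molecules, by 1.1 kcal/mol. With its other model, going from the gas phase to the SMD (solvation model based on density) continuum model of toluene at B3LYP-D3(BJ)/def2-SVP, in electronic energy, moves the barrier, counted from the separated molecules, by 0.3 kcal/mol, which counts as about the same.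

Where does the step lead? The ring closes into the product `COCN1C[C@@](C)(C(C)=O)N=N1`. We get a -12.3 kcal/mol reaction energy in electronic energy between the minima at the two ends of the path at B3LYP-D3(BJ)/def2-SVP in the gas phase. We end on a -19.4 kcal/mol reaction energy in electronic energy between the minima at the two ends of the path at ωB97M-V/def2-TZVP//B3LYP-D3(BJ)/def2-SVP in the gas phase.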